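The question is how high the barrier of the step `O=C[C:3]1=[CH:2][C:8](=O)[C@H:1]1F>>O=C/[C:3]([CH:2]=[C:8]=O)=[CH:1]/F` stands, and what the quoted number depends on.

On the left, C1 carries the fluorine and one hydrogen, C3 carries the formyl group, C2 carries one hydrogen, and C8 is the ketone carbon. These four carbons make up a four-membered ring, with a double bond between C3 and C2 and single bonds joining C8 to both C2 and C1. In the drawn product the ring is gone: C8-C1 breaks, C8-C2 rises to a double bond, C3-C1 rises to a double bond, and C2-C3 drops to a single bond. C8 then stands at the centre of a ketene unit with its oxygen, and the fluorine stays on C1 at the end of the new double bond.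

The step drawn here, read from left to right, is an electrocyclic ring opening of a cyclobutenone to a vinylketene.

The forecaster reasoned that the formyl group would delocalise the charge shifts at the transition state and that electron withdrawal at both ends would weaken C8-C1. It expected a barrier a bit below that of an unsubstituted system of this kind. The forecaster reasoned that opening the ring should release energy, but it expected the ketene to cost energy and the fluorine to lose its preferred attachment to a saturated carbon. The overall change was expected to be slightly uphill.

The height of the climb comes next, and it needs a convention. Throughout, energies are given in electronic energy at ωB97M-V/def2-TZVP//B3LYP-D3(BJ)/def2-SVP in the gas phase, unless something else is named, and a barrier is counted from the reactant at its lowest located minimum. For this step the calculation gives a 35.9 kcal/mol barrier in electronic energy above the reactant at its lowest located minimum at ωB97M-V/def2-TZVP//B3LYP-D3(BJ)/def2-SVP in the gas phase. The blind forecast of 28.0 kcal/mol for the barrier in electronic energy above the reactant at its lowest located minimum at ωB97M-V/def2-TZVP//B3LYP-D3(BJ)/def2-SVP in the gas phase was 7.9 kcal/mol too low.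

The starting point of the count can be varied. The path supplies a second starting point of its own, and counting from it brings a 35.9 kcal/mol barrier in electronic energy above the minimum at the reactant end of the path at ωB97M-V/def2-TZVP//B3LYP-D3(BJ)/def2-SVP in the gas phase.

The level of theory is the next thing to vary. The barrier in electronic energy above the reactant at its lowest located minimum in the gas phase, always with the saddle point and the minima on both sides as optimised at B3LYP-D3(BJ)/def2-SVP, comes to 32.1 kcal/mol at B3LYP-D3(BJ)/def2-SVP, 35.7 kcal/mol at M06-2X/6-31G(d), 34.1 kcal/mol at PBE0-D3(BJ)/def2-TZVP, 36.3 kcal/mol at ωB97X-D/def2-TZVP and 35.9 kcal/mol at ωB97M-V/def2-TZVP. Set against the level of the geometries, going from B3LYP-D3(BJ)/def2-SVP to M06-2X/6-31G(d)//B3LYP-D3(BJ)/def2-SVP, in electronic energy in the gas phase, raises the barrier, counted from the reactant at its lowest located minimum, by 3.7 kcal/mol. Likewise, going from B3LYP-D3(BJ)/def2-SVP to PBE0-D3(BJ)/def2-TZVP//B3LYP-D3(BJ)/def2-SVP, in electronic energy in the gas phase, raises the barrier, counted from the reactant at its lowest located minimum, by 2.1 kcal/mol. Going from B3LYP-D3(BJ)/def2-SVP to ωB97X-D/def2-TZVP//B3LYP-D3(BJ)/def2-SVP, in electronic energy in the gas phase, raises the barrier, counted from the reactant at its lowest located minimum, by 4.2 kcal/mol.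

Now where the step leads. The path has a reaction energy of -12.3 kcal/mol in electronic energy between the minima at the two ends of the path at B3LYP-D3(BJ)/def2-SVP in the gas phase. The step has a reaction energy of -7.8 kcal/mol in electronic energy between the minima at the two ends of the path at ωB97M-V/def2-TZVP//B3LYP-D3(BJ)/def2-SVP in the gas phase. The two sides have a reaction energy of -12.6 kcal/mol in electronic energy between the separate, relaxed molecules of the two sides at ωB97M-V/def2-TZVP//B3LYP-D3(BJ)/def2-SVP in the gas phase. The blind forecast of 4.0 kcal/mol for the reaction energy in electronic energy between the separate, relaxed molecules of the two sides at ωB97M-V/def2-TZVP//B3LYP-D3(BJ)/def2-SVP in the gas phase was 16.6 kcal/mol too high.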